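`CC(C)/[CH:5]=[S+:4]/[O-:6].C[C:8](C(F)F)=[CH2:3]`

Look first at the ring of five atoms in which the bonds change: C5, S4, O6, C3 and C8. Three of them come from `CC(C)/[CH:5]=[S+:4]/[O-:6]`, where C5 is doubly bonded to S4, S4 carries the positive charge and O6 the negative one. The other two are the ends of a carbon-carbon double bond, C8 and the methylene end C3. Which bonds must change? Two bonds form, C5-C8 and O6-C3, and that closes the ring. C5-S4 drops to a single bond, and C8-C3 drops to a single bond.

Now, what differs between the two reactions? One group, and it stands on C8. In the difluoromethyl member the alkene is `C[C:8](C(F)F)=[CH2:3]`, and in the cyclopropyl member it is `C[C:8](C1CC1)=[CH2:3]`. Both keep a methyl group on C8. The change therefore sits directly on a ring atom, one that gains a bond. You have two questions to hold on to. What does this one group do to the barrier? And what does it do to the two new bonds?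

Take the barrier. For the energies in this case, unless something else is named, an energy here is an electronic energy at ωB97M-V/def2-TZVP on geometries from B3LYP-D3(BJ)/def2-SVP in the gas phase, and a barrier is counted from the separated molecules. Going through the pair, going from the cyclopropyl member to the difluoromethyl member lowers the barrier in electronic energy above the separated molecules at ωB97M-V/def2-TZVP//B3LYP-D3(BJ)/def2-SVP in the gas phase by 1.4 kcal/mol, from 23.3 kcal/mol to 21.9 kcal/mol.

Now open up each transition state in turn. The group stands on C8, and C8 is one end of C5-C8. How long is that bond? C5-C8 at the transition state of the cyclopropyl member, 2.26 Å, is shorter than that bond at the transition state of the difluoromethyl member, 2.31 Å. And O6-C3, the other new bond, at the methylene end? The calculation has O6-C3 measuring 2.04 Å at the transition state of the difluoromethyl member and O6-C3 measuring 2.07 Å at the transition state of the cyclopropyl member.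

How far has each bond come within its own member? To follow that, you need bond orders, and the bond orders are of Wiberg's kind, in the IAO basis, at B3LYP-D3(BJ)/def2-SVP. O6-C3 and C5-C8 are about equally far along at the transition state of the difluoromethyl member, and at the transition state of the cyclopropyl member, O6-C3 and C5-C8 are about equally far along. Set side by side, the two members are about the same in the share of its change in bond order that C5-C8 has made and the share of its change in bond order that O6-C3 has made, all at the transition state. Where on the path do these saddle points stand? The transition state is early in both members.

Where does the step end? Each member closes its ring, giving `CC(C)[C@@H]1SOC[C@]1(C)C(F)F` and `CC(C)[C@H]1SOC[C@@]1(C)C1CC1`. For the whole step, the reaction energy in electronic energy between the separate, relaxed molecules of the two sides at ωB97M-V/def2-TZVP//B3LYP-D3(BJ)/def2-SVP in the gas phase for the cyclopropyl member, -31.7 kcal/mol, and that for the difluoromethyl member, -32.6 kcal/mol, are about the same.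

Finally, weigh a second pair of barriers for yourself: the barrier in electronic energy above the separated molecules at B3LYP-D3(BJ)/def2-SVP in the gas phase for the cyclopropyl member, 11.5 kcal/mol, is higher than that for the difluoromethyl member, 9.5 kcal/mol.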